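Notes to self on one ring opening, two members. The propanoyl member as drawn: `CCC(=O)[C:5]1=[CH:6][O:7][C:1]1(C)C>>CCC(=O)[C:5]([CH:6]=[O:7])=[C:1](C)C`. Its partner, the 3-fluorophenyl member, starts from `C[C:1]1(C)[O:7][CH:6]=[C:5]1c1cccc(F)c1`. Each reactant holds a four-membered ring with one oxygen in it. Going round the ring: C1, O7, C6, C5. C1 carries two methyl groups and C6 one hydrogen. The group on C5 is the only thing that varies. In one member the carbonyl carbon of the propanoyl group is bonded to C5, in the other a ring carbon of the 3-fluorophenyl group.

One bond breaks as drawn: O7-C1. O7-C6 rises to a double bond. C5-C1 rises to a double bond. C6-C5 drops to a single bond. C5 keeps the same three neighbours from start to end, and it stands next to C1, the carbon that loses O7. The varied group therefore sits one atom away from the breaking bond.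

What does the swap on C5 do to the barrier? And what differs at the transition state: where does each member stand on its path, and what charge sits on each end of O7-C1?

Energies first: unless something else is named, an energy here is an electronic energy at ωB97M-V/def2-TZVP on geometries from B3LYP-D3(BJ)/def2-SVP in the gas phase and a barrier is counted from the reactant at its lowest located minimum. In the calculation, going from the propanoyl member to the 3-fluorophenyl member raises the barrier in electronic energy above the reactant at its lowest located minimum at ωB97M-V/def2-TZVP//B3LYP-D3(BJ)/def2-SVP in the gas phase by 4.5 kcal/mol, from 23.5 kcal/mol to 28.0 kcal/mol.

Now the two saddle points. Bond orders are Wiberg bond orders in the IAO basis and charges are IAO charges, at B3LYP-D3(BJ)/def2-SVP. On position along the path, the transition state of the propanoyl member is late, and the transition state of the 3-fluorophenyl member is central.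

Where does each step end? The reaction energy in electronic energy between the reactant and the product, each at its lowest located minimum at ωB97M-V/def2-TZVP//B3LYP-D3(BJ)/def2-SVP in the gas phase for the propanoyl member, -12.9 kcal/mol, is higher than that for the 3-fluorophenyl member, -16.4 kcal/mol.

Back to the saddle points and the breaking bond, one end at a time. At the oxygen end, the charge on O7 at the transition state of the propanoyl member, -0.45 e, and that at the transition state of the 3-fluorophenyl member, -0.45 e, are about the same. At the carbon end, beside the varied group, the charge on C1 at the transition state of the propanoyl member, 0.31 e, is more positive than that at the transition state of the 3-fluorophenyl member, 0.27 e.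

Does the charge on C1 go along with the barrier in this pair?

In this pair the lower barrier in electronic energy above the reactant at its lowest located minimum at ωB97M-V/def2-TZVP//B3LYP-D3(BJ)/def2-SVP in the gas phase goes with the more positive charge on C1 at the transition state.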